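Student: In this rearrangement of an allyl vinyl ether, which bond goes when, and how high is the climb?

Tutor: Start with the ring of atoms in which everything happens. Go round it in the starting material `CCC[C:1]([O:6][CH2:4][CH:7]=[CH2:3])=[CH2:8]`: C1, O6, C4, C7, C3, C8. These six atoms form a chain in the reactant, open between C3 and C8, and at the transition state the reacting atoms form a ring of six atoms, in the boat shape. The propyl group sits on C1 and takes no part.

Now read off what has to happen to reach `CCC[C:1](=[O:6])[CH2:8][CH2:3][CH:7]=[CH2:4]`. C8-C3 forms. O6-C4 breaks. Around them the multiple bonds shift by one place. C1-O6 rises to a double bond, and that gives the ketone. C4-C7 rises to a double bond as well. C8-C1 drops to a single bond, and C7-C3 drops to a single bond.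

That leaves three questions which the drawing cannot settle. Do the carbon-oxygen bond and the new carbon-carbon bond change side by side, or one after the other? Where along the way does the top of the hill lie? And how high is it?

Two conventions before we walk the path. On what the words mean, the bond orders are of Wiberg's kind, in the IAO basis and the charges are IAO charges. On the energies, the level is B3LYP-D3(BJ)/def2-SVP in the gas phase and the energies are given in electronic energy, unless something else is named; a barrier is counted from the minimum at the reactant end of the path.

Take the sequence of the two sigma bonds as the opening question: along the path O6-C4 changes before C8-C3.

For the top of the hill, the transition state comes at 40% of the stretch of the path in which the bonds change. Its height in the calculation is a barrier in electronic energy above the minimum at the reactant end of the path at B3LYP-D3(BJ)/def2-SVP in the gas phase that comes to 29.7 kcal/mol. A single-point energy on the same geometry yields a barrier in electronic energy above the minimum at the reactant end of the path at ωB97M-V/def2-TZVP//B3LYP-D3(BJ)/def2-SVP in the gas phase that comes to 35.2 kcal/mol.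

Now follow the atoms themselves. Just past the top, look at the two ends of the ring, the gap from C8 to C3 on one side and the gap from O6 to C4 on the other, and compare their lengths and bond orders: 50% into the stretch of the path in which the bonds change, the electronic energy at B3LYP-D3(BJ)/def2-SVP in the gas phase stands at 28.4 kcal/mol above the minimum at the reactant end of the path; C8-C3 is 2.30 Å long (bond order 0.43), O6-C4 is 2.05 Å long (0.29).

What remains to watch from here is whether the oxygen has let go of C4 for good, what length the new carbon-carbon bond has reached, and where the energy stands against the starting minimum. At the end of the stretch the computed path answers all three: 100% into that stretch the energy stands at -3.7 kcal/mol; C8-C3 is 1.65 Å long (bond order 0.93), O6-C4 is 2.45 Å long (0.03).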